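How high is the barrier here, when one and the same saddle point can be quoted as several numbers?

Let us begin with what the drawing shows. In `CC(=O)[CH:4]=[N+:5]=[N-:2]`, C4 carries an acetyl group and one hydrogen, and it is bonded to N5, which is bonded to the end nitrogen N2. In `O=C(C(F)(F)F)[C:6]1=[CH:3]CCC1`, C6 carries a trifluoroacetyl group and stands in a double bond to C3, which carries one hydrogen, and both atoms belong to a ring of five carbons. Drawn in full, the step is `CC(=O)[CH:4]=[N+:5]=[N-:2].O=C(C(F)(F)F)[C:6]1=[CH:3]CCC1>>CC(=O)[C@@H:4]1[N:5]=[N:2][C@@:6]2(C(=O)C(F)(F)F)CCC[C@@H:3]12`. Two bonds form, C4-C3 and N2-C6, and they close a second ring of five atoms, fused to the first. C4-N5 drops to a single bond, and C3-C6 drops to a single bond as well. As drawn, from left to right, this step is a 1,3-dipolar cycloaddition of a diazo compound to an alkene.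

Now imagine having only the drawing. The forecaster reasoned that C4 would be the nucleophilic end of the diazo compound. It thought the trifluoroacetyl group would pull electron density out of C3. That matching of polarities should ease the addition. The acetyl group on C4 should weaken the nucleophile somewhat. A quaternary centre at C6 next to the trifluoroacetyl group would add a cost, and the fused ring should add another. The forecaster concluded that these costs would offset part of the gain. For the overall change one would expect a clearly downhill step, since a carbon-carbon pi bond and the diazo pi system would give way to two sigma bonds. The forecaster thought the lost conjugation of the trifluoroacetyl group and the fused ring would temper that release.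

To put numbers on this, unless the sentence names something else, read every energy as electronic energy at ωB97M-V/def2-TZVP on geometries from B3LYP-D3(BJ)/def2-SVP in the gas phase and every barrier as measured from the separated molecules. The calculation gives a barrier of 11.8 kcal/mol above the separated molecules, in electronic energy at ωB97M-V/def2-TZVP//B3LYP-D3(BJ)/def2-SVP in the gas phase. On the height of that saddle point, the blind forecast of 15.0 kcal/mol for the barrier in electronic energy above the separated molecules at ωB97M-V/def2-TZVP//B3LYP-D3(BJ)/def2-SVP in the gas phase was 3.2 kcal/mol too high.

That is one value of several. The geometries can stay as they are while the level changes. On the geometries optimised at B3LYP-D3(BJ)/def2-SVP, the saddle point's and those of the minima on both sides, the barrier in electronic energy above the separated molecules in the gas phase comes to 7.0 kcal/mol at B3LYP-D3(BJ)/def2-SVP, 16.8 kcal/mol at B3LYP/6-31G(d), 6.1 kcal/mol at PBE0-D3(BJ)/def2-SVP, 9.2 kcal/mol at ωB97X-D/def2-SVP and 11.8 kcal/mol at ωB97M-V/def2-TZVP.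

Now compare the values one at a time. With B3LYP-D3(BJ)/def2-SVP as the reference, B3LYP/6-31G(d)//B3LYP-D3(BJ)/def2-SVP gives a barrier, counted from the separated molecules, that is 9.8 kcal/mol higher, in electronic energy in the gas phase. Go on to the second comparison, where with B3LYP-D3(BJ)/def2-SVP as the reference, PBE0-D3(BJ)/def2-SVP//B3LYP-D3(BJ)/def2-SVP moves the barrier, counted from the separated molecules, by no more than 0.9 kcal/mol, in electronic energy in the gas phase: the two values count as about the same. And in the third comparison, with B3LYP-D3(BJ)/def2-SVP as the reference, ωB97X-D/def2-SVP//B3LYP-D3(BJ)/def2-SVP gives a barrier, counted from the separated molecules, that is 2.2 kcal/mol higher, in electronic energy in the gas phase.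

Now to where the step leads. The step shows a reaction energy that comes to -10.9 kcal/mol between the minima at the two ends of the path, in electronic energy at B3LYP-D3(BJ)/def2-SVP in the gas phase. It also has a reaction energy that comes to -20.2 kcal/mol between the minima at the two ends of the path, in electronic energy at ωB97M-V/def2-TZVP//B3LYP-D3(BJ)/def2-SVP in the gas phase. Finally, the step has a reaction energy that comes to -28.6 kcal/mol between the separate, relaxed molecules of the two sides, in electronic energy at ωB97M-V/def2-TZVP//B3LYP-D3(BJ)/def2-SVP in the gas phase. The blind forecast of -30.0 kcal/mol for the reaction energy in electronic energy between the separate, relaxed molecules of the two sides at ωB97M-V/def2-TZVP//B3LYP-D3(BJ)/def2-SVP in the gas phase was 1.4 kcal/mol too low, which counts as a hit.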